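Bonds to make and break, read off `CO[C:6]1=[CH:5][C:7](=O)[C@@H:3]1C1OCCO1>>CO/[C:6]([CH:5]=[C:7]=O)=[CH:3]/C1OCCO1`: C7-C3 breaks, and no new bond forms between atoms that are unbonded on the left.

As drawn, from left to right, this step is an electrocyclic ring opening of a cyclobutenone to a vinylketene.

Left side, for my notes: a four-membered ring of C3, C5, C6 and C7. C7 is the ring's carbonyl carbon, C5 and C6 share the ring's double bond, C5 has one hydrogen, and C6 bears a methoxy group. C3 is a stereocentre with one hydrogen and a dioxolane ring, attached through the dioxolane carbon that sits between its two oxygens. Right side: an open chain with no four-membered ring. C7-C5 rises to a double bond, which makes C7 the ketene carbon, bonded to C5 and to its oxygen by double bonds. C5-C6 drops to a single bond. C6-C3 rises to a double bond. C3 is no longer a stereocentre: it now has its hydrogen, the dioxolane ring and the double bond to C6. That new alkene is drawn with a defined configuration, the methoxy group and the dioxolane ring trans across C6-C3.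

All energies are electronic energies in the gas phase; only the level of the energy changes: the geometries are those of B3LYP-D3(BJ)/def2-SVP; each reaction energy is taken between the reactant and the product, each at its lowest located minimum.

This step's reaction energy reads 1.4 kcal/mol at M06-2X/def2-TZVP and 4.2 kcal/mol at ωB97M-V/def2-TZVP, a shift of +2.8 kcal/mol.

In this class, with 919 steps counted, shifts run from +2.0 kcal/mol to +3.1 kcal/mol in eight cases of ten, with a median of +2.5 kcal/mol; among those counted, this step lies inside that span.

On a further step of the class, add 2.5 kcal/mol to the value at M06-2X/def2-TZVP, and the result estimates its reaction energy at ωB97M-V/def2-TZVP, usually to within 0.6 kcal/mol, as far as that span reaches from the median; that margin is on the change of level alone.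

This step by the rule: 1.4 kcal/mol plus 2.5 kcal/mol comes to 3.9 kcal/mol; the calculation at ωB97M-V/def2-TZVP has 4.2 kcal/mol; 0.3 kcal/mol apart, inside the margin.

How often such an estimate holds was counted on some computed cases of the class; for further cases it may hold less often.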